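State how high the barrier of the step `Cc1ccc[c:7]2c1[c:10]([C:3](=[O:6])[O-:8])[n:5][o:2]2>>Cc1ccc[c:7]([O-:2])c1[C:10]#[N:5].[C:3](=[O:6])=[O:8]` is, and what the word barrier means for it.

In the reactant `Cc1ccc[c:7]2[o:2][n:5][c:10]([C:3](=[O:6])[O-:8])c12`, C10 is the ring carbon that carries the carboxylate group, whose carbon is C3 and whose oxygens are O6 and O8. The drawn negative charge stands on O8. C10 is bonded to N5 in a five-membered ring, N5 is bonded to O2, and O2 is bonded to C7 of the benzene ring. The methyl group stands on the benzene carbon next to the fusion carbon that holds C10. On the other side stand `Cc1ccc[c:7]([O-:2])c1[C:10]#[N:5]` and `[O:6]=[C:3]=[O:8]`. C3-C10 breaks and N5-O2 breaks. C10 and N5 end up as the cyano group, O2 ends up as a charged oxygen on C7, and C3, O6 and O8 leave as carbon dioxide. As drawn, from left to right, this step is a Kemp decarboxylation, in which a 1,2-benzisoxazole-3-carboxylate loses carbon dioxide in one step as the N-O bond breaks.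

From these structures one would expect the carboxylate to leave as carbon dioxide. The forecaster reasoned that a poorly solvated carboxylate would be eager to give up its charge as neutral carbon dioxide. It expected that eagerness to hold the barrier down. The forecaster thought the fused ring system should stabilise the transition state by spreading the developing negative charge. The whole step should run downhill. The forecaster reasoned that carbon dioxide would bring very strong carbon-oxygen double bonds. The charge of the other product should be well delocalised, and the weak nitrogen-oxygen bond should be gone.

Convention first: unless something else is named, an energy here is an electronic energy at ωB97M-V/def2-TZVP on geometries from B3LYP-D3(BJ)/ma-def2-SVP (with p functions on hydrogen) in a conductor-like polarizable continuum model of acetonitrile, and a barrier is counted from the reactant at its lowest located minimum; the geometries were optimised in that medium too. The height of the saddle point then comes out as a barrier of 27.6 kcal/mol in electronic energy above the reactant at its lowest located minimum at ωB97M-V/def2-TZVP//B3LYP-D3(BJ)/ma-def2-SVP (with p functions on hydrogen) in a conductor-like polarizable continuum model of acetonitrile. The blind forecast of 16.0 kcal/mol for the barrier in electronic energy above the reactant at its lowest located minimum at ωB97M-V/def2-TZVP//B3LYP-D3(BJ)/ma-def2-SVP (with p functions on hydrogen) in a conductor-like polarizable continuum model of acetonitrile was 11.6 kcal/mol too low.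

That figure is the bare electronic one, and other kinds of energy stand beside it. Next on the ladder stands a barrier of 25.0 kcal/mol in electronic energy with zero-point energy above the reactant at its lowest located minimum at ωB97M-V/def2-TZVP//B3LYP-D3(BJ)/ma-def2-SVP (with p functions on hydrogen) in a conductor-like polarizable continuum model of acetonitrile. Enthalpy comes after it, with a barrier of 25.4 kcal/mol in enthalpy above the reactant at its lowest located minimum at ωB97M-V/def2-TZVP//B3LYP-D3(BJ)/ma-def2-SVP (with p functions on hydrogen) in a conductor-like polarizable continuum model of acetonitrile. The free energy of activation is the free energy of the saddle point minus that of the reactant, the quantity that enters the rate constant of the step. In the harmonic treatment the step has a barrier of 25.3 kcal/mol in free energy (harmonic, 1 atm) above the reactant at its lowest located minimum at ωB97M-V/def2-TZVP//B3LYP-D3(BJ)/ma-def2-SVP (with p functions on hydrogen) in a conductor-like polarizable continuum model of acetonitrile. Seen from the geometry's own level, going from electronic energy to free energy (harmonic, 1 atm) at B3LYP-D3(BJ)/ma-def2-SVP (with p functions on hydrogen) in a conductor-like polarizable continuum model of acetonitrile lowers the barrier, counted from the reactant at its lowest located minimum, by 2.3 kcal/mol. Treating the low modes after Grimme gives a barrier of 25.0 kcal/mol in free energy (low modes after Grimme, 1 atm) above the reactant at its lowest located minimum at ωB97M-V/def2-TZVP//B3LYP-D3(BJ)/ma-def2-SVP (with p functions on hydrogen) in a conductor-like polarizable continuum model of acetonitrile. On the molar standard state the harmonic treatment has a barrier of 25.3 kcal/mol in free energy (harmonic, 1 M) above the reactant at its lowest located minimum at ωB97M-V/def2-TZVP//B3LYP-D3(BJ)/ma-def2-SVP (with p functions on hydrogen) in a conductor-like polarizable continuum model of acetonitrile. The low-mode treatment on that standard state has a barrier of 25.0 kcal/mol in free energy (low modes after Grimme, 1 M) above the reactant at its lowest located minimum at ωB97M-V/def2-TZVP//B3LYP-D3(BJ)/ma-def2-SVP (with p functions on hydrogen) in a conductor-like polarizable continuum model of acetonitrile.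

The structures can also stay fixed while the method changes. With the saddle point and the minima on both sides kept as optimised at B3LYP-D3(BJ)/ma-def2-SVP (with p functions on hydrogen), the barrier in electronic energy above the reactant at its lowest located minimum in a conductor-like polarizable continuum model of acetonitrile comes to 21.4 kcal/mol at B3LYP-D3(BJ)/ma-def2-SVP (with p functions on hydrogen), 18.3 kcal/mol at B3LYP-D3(BJ)/def2-TZVP, 28.1 kcal/mol at M06-2X/def2-TZVP and 27.6 kcal/mol at ωB97M-V/def2-TZVP.

Where the step leads remains. The path ends on a -25.2 kcal/mol reaction energy in electronic energy between the minima at the two ends of the path at ωB97M-V/def2-TZVP//B3LYP-D3(BJ)/ma-def2-SVP (with p functions on hydrogen) in a conductor-like polarizable continuum model of acetonitrile. The geometry's own level has a -22.9 kcal/mol reaction energy in electronic energy between the minima at the two ends of the path at B3LYP-D3(BJ)/ma-def2-SVP (with p functions on hydrogen) in a conductor-like polarizable continuum model of acetonitrile. The separated products show a -23.0 kcal/mol reaction energy in electronic energy between the separate, relaxed molecules of the two sides at ωB97M-V/def2-TZVP//B3LYP-D3(BJ)/ma-def2-SVP (with p functions on hydrogen) in a conductor-like polarizable continuum model of acetonitrile. The blind forecast of -45.0 kcal/mol for the reaction energy in electronic energy between the separate, relaxed molecules of the two sides at ωB97M-V/def2-TZVP//B3LYP-D3(BJ)/ma-def2-SVP (with p functions on hydrogen) in a conductor-like polarizable continuum model of acetonitrile was 22.0 kcal/mol too low.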